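Student: What has to happen for `C[CH:3]=[O:8]` and `CC1[CH:7](C)[N:9]1[OH:4]` to become `CC(O)C(C)C(C)N=O` in a single step, and how high is the barrier?

Tutor: Let us read the drawings before anything else. The aldehyde carbon C3 carries a methyl group and a hydrogen, and it is doubly bonded to O8. The other reactant is a three-membered ring made of N9 and two carbons, one of them C7. Each ring carbon bears a methyl group, and N9 bears a hydroxyl group, O4 with H4 on it. With labels the whole step is `C[CH:3]=[O:8].CC1[N:9]([OH:4])[CH:7]1C>>CC([N:9]=[O:4])[CH:7](C)[CH:3](C)[OH:8]`.

Now compare the reactants with the product. C3-C7 forms, which joins the two molecules. C7-N9 breaks, which opens the small ring. O4-H4 breaks and O8-H4 forms, so the hydrogen sits on the other oxygen in the product. In the drawings N9-O4 rises to a double bond and C3-O8 drops to a single bond. The reacting atoms O4, N9, C7, C3, O8 and H4 close a ring of six atoms at the transition state.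

What would one expect from the structures alone? The forecaster pictured a cyclic group transfer of the ene type. It reasoned that opening the small ring and making a carbon-carbon bond should help the step. It also thought that bonding a carbon to a carbonyl carbon in such a ring would be demanding, so the barrier should be neither small nor prohibitive. The forecaster expected the new carbon-carbon contact to be long at the saddle point, since it thought that such bonds form late. The forecaster reasoned that the ring bond to nitrogen should be clearly stretched, and that this stretch would stand for a greater share of its change than the carbon-carbon bond had made. It therefore expected ring opening to be further along than the joining of the two carbons.

Turn to the geometry of the saddle point. The calculation gives C3-C7 at 2.47 Å and O8-H4 at 1.09 Å and C7-N9 at 2.02 Å and O4-H4 at 1.37 Å at the transition state. On the carbon-carbon contact: the forecast of 2.15 Å for C3-C7 came out 0.32 Å too short. On the ring bond: the forecast of 2.05 Å for C7-N9 came out 0.03 Å too long, which counts as a hit.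

How far has each bond come? A word on the measures: bond orders are Wiberg bond orders in the IAO basis and charges are IAO charges, at B3LYP-D3(BJ)/def2-SVP on the data set's geometries. For the two heavy-atom bonds, C3-C7 has made 32% of its change in bond order at the transition state, and C7-N9 has made 58% of its change in bond order. On these two bonds: the blind forecast that C7-N9 would be further along than C3-C7 at the transition state holds: at the transition state, C3-C7 is less advanced than C7-N9. The hydrogen comes next: O4-H4 has made 71% of its change in bond order at the transition state, and O8-H4 has made 70% of its change in bond order. For the two bonds to H4, at the transition state, O4-H4 and O8-H4 are about equally far along. Across the ring, the four forming and breaking bonds have made 58% of their change in bond order on average at the transition state, and the transition state is central. The two bonds that only change their order show an N9-O4 bond order of 1.40 at the transition state and a C3-O8 bond order of 1.36.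

Where does the charge sit on the two carbons that meet? The calculation gives a charge of -0.13 e on C7 and a charge of 0.19 e on C3.

Now your second question needs energies, and with them a convention: the level is B3LYP-D3/TZVP in the gas phase and the energies are given in electronic energy, unless something else is named; a barrier is counted from the separate reactants, each as the data set optimised it on its own. The RGD1 data set gives the energies, at B3LYP-D3/TZVP; ours, on the set's geometries, are the bond orders and charges, at B3LYP-D3(BJ)/def2-SVP; the set assigned the saddle point to this reaction with a trained classifier, and it reports no path followed from it at a DFT level. For the climb the calculation gives a 34.1 kcal/mol barrier in electronic energy at B3LYP-D3/TZVP in the gas phase (above the separate reactants, each as the data set optimised it on its own). On its height: the blind forecast of 28.0 kcal/mol for the barrier in electronic energy at B3LYP-D3/TZVP in the gas phase (above the separate reactants, each as the data set optimised it on its own) came out 6.1 kcal/mol too low. Setting the two sides against each other, the calculation gives a reaction energy in electronic energy at B3LYP-D3/TZVP in the gas phase (between the molecules of the two sides, each as the data set optimised it on its own) that comes to -15.6 kcal/mol. For the way back it gives a 49.6 kcal/mol reverse barrier in electronic energy at B3LYP-D3/TZVP in the gas phase (above the product as the data set optimised it on its own).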